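`COC(=O)[N-:8][N+:2](C)=[CH2:9].C[C:1]#[CH:4]`

Student: I have this azomethine imine and an alkyne in front of me. What actually happens to the bonds as the ring closes?

Tutor: Let us begin with what has to be made and broken. Two bonds form, C9-C4 and N8-C1, and here is the step as drawn: `COC(=O)[N-:8][N+:2](C)=[CH2:9].C[C:1]#[CH:4]>>COC(=O)[N:8]1[N:2](C)[CH2:9][CH:4]=[C:1]1C`. The step drawn here, read from left to right, is a 1,3-dipolar cycloaddition of an azomethine imine to an alkyne.

Now read the left-hand side slowly, and keep the labels beside you. In the one molecule, N8 carries the ester group and a negative formal charge. It is bonded to N2, which carries a methyl group and a positive formal charge, and N2 is double-bonded to C9, a methylene end. In the other molecule, C1 and C4 are joined by a triple bond; C1 carries a methyl group and C4 carries one hydrogen. On the right-hand side, the carbon with the methyl group, C1, is bonded to N8, and the carbon with the hydrogen, C4, is bonded to the methylene carbon C9. The product is a five-membered ring. As drawn, nothing is broken outright. C9-N2 drops to a single bond, C4-C1 goes from a triple bond to a double bond, and the formal charges on N8 and N2 are gone on the right.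

The drawing leaves the path itself open, so let us walk along it. We need two conventions for that. What follows is electronic energy at B3LYP-D3(BJ)/def2-SVP in the gas phase, with each barrier counted from the complex of the two partners, wherever nothing else is named. Also, the bond orders are of Wiberg's kind, in the IAO basis.

How far apart are C9 and C4, and N8 and C1, near the reactant end? 1% into the stretch of the path in which the bonds change, the electronic energy at B3LYP-D3(BJ)/def2-SVP in the gas phase stands at 3.5 kcal/mol above the complex of the two partners; C9-C4 is 2.70 Å long (bond order 0.06), N8-C1 is 2.70 Å long (0.05).

Where does the transition state lie? The transition state is reached at 32% of the stretch of the path in which the bonds change. The two forming bonds have made 25% of their change in bond order at the transition state, on average: by that measure (under 40% early, over 60% late) it is early; where it lies on the way, in per cent of the stretch, is another measure.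

How high is the transition state? The calculation finds a barrier that comes to 9.1 kcal/mol in electronic energy above the complex of the two partners at B3LYP-D3(BJ)/def2-SVP in the gas phase. Right beside it stands a barrier that comes to 12.4 kcal/mol in electronic energy above the complex of the two partners at ωB97M-V/def2-TZVP//B3LYP-D3(BJ)/def2-SVP in the gas phase.

The atoms to look at next are again C9, C4, N8 and C1. 49% into the stretch of the path in which the bonds change, the electronic energy at B3LYP-D3(BJ)/def2-SVP in the gas phase stands at 3.9 kcal/mol above the complex of the two partners; C9-C4 is 1.91 Å long (bond order 0.62), N8-C1 is 2.25 Å long (0.38). The point at 49% of that stretch is not the path's end: its energy stands 63.0 kcal/mol above the minimum at the product end of the path. The path as a whole carries a reaction energy of -59.1 kcal/mol in electronic energy between the minima at the two ends of the path at B3LYP-D3(BJ)/def2-SVP in the gas phase.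

Do the two new bonds change together or one after the other? Along the path N8-C1 lags behind C9-C4. C9-C4 is half changed at 42% of the stretch of the path in which the bonds change, and N8-C1 is half changed at 61% of that stretch. Along the path the bonds change in one stage.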